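Which bonds are made and broken, and between which named atoms, in `COc1ccc([S@@:3](=[O:8])[C@@H:5](C)[CH3:2])cc1>>COc1ccc([S:3][OH:8])cc1.C[CH:5]=[CH2:2]`, and what is the barrier of that step? As drawn, from left to right, this step is a sulfoxide syn elimination. The bond to be made is H2-O8, and the bonds to be broken are H2-C2 and C5-S3. H2 stands in two of these three bonds: C2 gives it up and O8 takes it. In the same step C2-C5 rises to a double bond.

The reactant `COc1ccc([S@@](=O)C(C)C)cc1` is a sulfoxide with three groups on sulfur. S3 bears O8 through a drawn double bond, the aryl ring through a single bond, and C5 of an isopropyl group through a single bond. S3 is drawn as a stereocentre. The aryl ring has six carbons and carries a methoxy group para to the sulfur. No atom of that ring or of the methoxy group has a label, and both groups stand unchanged on each side of the arrow. C5 is the methine carbon of the isopropyl group: it bears S3, one hydrogen, C2 and an unlabelled methyl group. C2 is the other methyl carbon, with H2 and two unnamed hydrogens. O8 bears nothing but S3. The named atoms thus make up the chain O8, S3, C5, C2, H2, with O8 and H2 at its two ends.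

Two molecules result. `COc1ccc([S:3][OH:8])cc1` is a sulfenic acid: S3 now bears the aryl ring and O8 through single bonds, and O8 bears the former H2. `[CH2:2]=[CH:5]C` is propene, with its new double bond between C2 and C5 and the unlabelled methyl group on C5.

Both barriers count from the reactant at its lowest located minimum, at B3LYP-D3(BJ)/def2-SVP, with geometries and harmonic frequencies of that level, as an ideal gas at 298.15 K and 1 atm; in this class one molecule passes through the saddle point. From electronic to Gibbs free energy a barrier adds three changes: zero-point energy, thermal enthalpy, and entropy times minus the temperature. In electronic energy 22.9 kcal/mol, in free energy 18.8 kcal/mol: this reaction's correction comes to -4.1 kcal/mol. One molecule keeps its translation and nearly all its rotation: the entropy term alone comes to -0.1 kcal/mol. Four in five of 66 counted reactions of the class show a correction from -4.8 kcal/mol to -3.1 kcal/mol, median -4.0 kcal/mol; here it lies inside that range. Taking 4.0 kcal/mol off the electronic barrier of each of these reactions gave the one in free energy to within 0.9 kcal/mol in at least four cases in five: the margin to keep. For this reaction the median correction gives 18.9 kcal/mol, the computed barrier 18.8 kcal/mol: a gap of 0.1 kcal/mol, inside the margin. With the geometries unchanged, a better level, ωB97M-V/def2-TZVP, gives this step an electronic barrier of 35.3 kcal/mol.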